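The question is how the step `C[C:6]#[N+:1][O-:8].CN=[C:7]=[O:5]>>C/N=[c:7]1/[o:8][n:1][c:6](C)[o:5]1` runs from the reactant end to the product end, where its transition state lies and how high it stands.

At the reactant end stand two separate molecules, `C[C:6]#[N+:1][O-:8]` and `CN=[C:7]=[O:5]`, and no bond joins them. In the left-hand molecule, a methyl group sits on C6, C6 is joined to N1 by a triple bond, and N1, which carries the positive formal charge, is joined by a single bond to O8, which carries the negative one. In the right-hand molecule, C7 stands in the middle of a chain: it has a double bond to O5 on one side and a double bond to a nitrogen with a methyl group on the other. The product, `C/N=[c:7]1/[o:8][n:1][c:6](C)[o:5]1`, holds a ring of five atoms, in the sequence C7, O8, N1, C6, O5. The methyl group sits on C6 there, and the nitrogen with its methyl group stands outside the ring, doubly bonded to C7. C6-O5 and O8-C7 are the two bonds that form, and each joins a carbon to an oxygen. O5-C7 drops to a single bond. C6-N1 is drawn triple on the left and double in the ring.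

As drawn, from left to right, this step is a 1,3-dipolar cycloaddition of a nitrile oxide to an isocyanate. This way round at the carbon-oxygen double bond is computed here as a rival to the others; whether partners of these two kinds take it in an experiment is not said here.

Two conventions are needed for the answer. What follows is electronic energy at B3LYP-D3(BJ)/def2-SVP in the gas phase wherever nothing else is named, with each barrier counted from the complex of the two partners. In addition, by bond order is meant the Wiberg bond order in the IAO basis, by charge the IAO charge.

Along the path, the pairs of atoms to watch are C6 with O5 and O8 with C7. 25% into the stretch of the path in which the bonds change, the electronic energy at B3LYP-D3(BJ)/def2-SVP in the gas phase stands at 31.9 kcal/mol above the complex of the two partners; C6-O5 is 2.30 Å long (bond order 0.08), O8-C7 is 2.03 Å long (0.23).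

Where does the transition state lie? The transition state lies at 44% of the stretch of the path in which the bonds change.

How high is that saddle point? The calculation finds a barrier of 36.1 kcal/mol in electronic energy above the complex of the two partners at B3LYP-D3(BJ)/def2-SVP in the gas phase. Beside it stands a barrier of 31.3 kcal/mol in electronic energy above the complex of the two partners at ωB97M-V/def2-TZVP//B3LYP-D3(BJ)/def2-SVP in the gas phase.

How far have the bond changes come at that point? Judged by how far the bond changes have come at the transition state, 32% on average (under 40% early, over 60% late), the transition state is early; the per cent of the stretch says where it lies on the way, which is another measure. As for the profile, the path runs in one stage.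

Beyond the transition state, the same atoms C6, O5, O8 and C7 are the ones to read again. 50% into the stretch of the path in which the bonds change, the electronic energy at B3LYP-D3(BJ)/def2-SVP in the gas phase stands at 35.3 kcal/mol above the complex of the two partners; C6-O5 is 2.05 Å long (bond order 0.32), O8-C7 is 1.77 Å long (0.50).

The point at 50% of that stretch is not the path's end: its energy stands 49.2 kcal/mol above the minimum at the product end of the path. The whole step comes with a reaction energy of -13.9 kcal/mol in electronic energy between the minima at the two ends of the path at B3LYP-D3(BJ)/def2-SVP in the gas phase. On the same geometries the more reliable ωB97M-V/def2-TZVP gives this step a reaction energy of -25.2 kcal/mol.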